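What happens to the bonds in `CO[C:5]([O:1][C@H:6](c1cccc(Cl)c1)[CH:9]=[CH2:3])=[CH2:4]>>CO[C:5](=[O:1])[CH2:4][CH2:3]/[CH:9]=[CH:6]/c1cccc(Cl)c1`, and how should the barrier of this step be read?

The bond to be made is C4-C3, between two methylene ends, and the bond to be broken is O1-C6. As drawn, from left to right, this step is a Claisen-type [3,3]-sigmatropic rearrangement of an allyl vinyl or allyl aryl ether, sulfide or amine.

Start with the reactant, a single open-chain molecule. C5 carries a methoxy group, the ether oxygen O1 and a double bond to the methylene carbon C4. Across O1 stands C6, a stereocentre drawn with a definite configuration, which bears one hydrogen, a phenyl ring with chlorine in the meta position, and C9. C9 in turn is joined by a double bond to the methylene carbon C3. The two methylene ends C4 and C3 lie on opposite sides of the ether link, C4 two bonds from O1 and C3 three bonds from it through C6.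

As C4-C3 forms and O1-C6 breaks, C5-O1 rises to a double bond and C4-C5 drops to a single bond. In the same step, C9-C3 drops to a single bond and C6-C9 rises to a double bond. At the saddle point, O1, C5, C4, C3, C9 and C6 form a ring of six atoms, a chair.

The product is an open-chain methyl ester with a new carbonyl group at C5. Its trans alkene ends at C6, which has lost its stereocentre and now bears the aryl ring and one hydrogen.

The two barriers are taken from the reactant at its lowest located minimum; one level serves throughout, B3LYP-D3(BJ)/def2-SVP in the gas phase, for geometries and harmonic frequencies too; in this class one molecule passes through the saddle point. Zero-point energy is what a molecule's vibrations keep at absolute zero; a barrier takes in its change from starting point to saddle point. With zero-point energy the barrier of this step reads 15.9 kcal/mol, in electronic energy 17.2 kcal/mol: they differ by the correction, -1.3 kcal/mol. The class is counted over 2,211 steps: their median correction is -1.4 kcal/mol, and four in five of them fall between -1.8 kcal/mol and -0.9 kcal/mol; the step told here lies inside that range. With 1.4 kcal/mol taken off, the electronic barrier met the barrier with zero-point energy within 0.5 kcal/mol in at least four of five counted steps; the same serves for a further step of the class. Checked on this step itself: 15.8 kcal/mol from the rule, 15.9 kcal/mol from the calculation, a distance of 0.1 kcal/mol, inside the margin.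

How often such an estimate holds was counted on some computed cases of the class; for further cases it may hold less often.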